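`[N-:9]=[N+:8]=[O:1].COC(=O)[C:5](NC(C)=O)=[CH2:2]`

The ring of atoms in which the bonds change has five members, O1, N8, N9, C2 and C5, and they come from the two molecules of this reaction: `[N-:9]=[N+:8]=[O:1].COC(=O)[C:5](NC(C)=O)=[CH2:2]>>COC(=O)[C@:5]1(NC(C)=O)[O:1][N:8]=[N:9][CH2:2]1`. One partner is nitrous oxide, an unbranched chain of three atoms with O1 at one end, N8 in the middle bearing a formal positive charge, and N9 at the other end bearing a formal negative charge. The other partner is an alkene with its double bond between C5 and C2. C2 is a methylene end, with two hydrogens and no substituent. C5 carries two groups: a methyl ester group, joined through its carbonyl carbon, and an acetamido group, joined through its nitrogen. The two ends of the chain add across the alkene. O1-C5 forms at the substituted carbon, and N9-C2 forms at the methylene end in the same step. C5-C2 drops to a single bond, and O1-N8 drops to a single bond. What is new in the product is a five-membered ring with one oxygen and two adjacent nitrogens, and the formal charges are gone. C5 now bears O1 in place of its hydrogen-free alkene bond, and C2 bears N9. 32 reactions that we have computed ourselves make up a card (the numbers of one class's reactions, counted together) of this reaction's class: each is, as drawn, a 1,3-dipolar cycloaddition of nitrous oxide to an alkene; all of them pair nitrous oxide with N-allylmaleimide, or a monosubstituted or 1,1-disubstituted alkene; where a reaction has more than one path, the card counts the one that bonds the substituted carbon of the alkene to the oxygen end of the dipole. The level is ωB97M-V/def2-TZVP//B3LYP-D3(BJ)/def2-SVP in the gas phase, the energies are electronic, and a barrier counts from the separated molecules. The card's barriers have a median of 27.8 kcal/mol; eight of ten lie between 27.0 kcal/mol and 28.4 kcal/mol. The card's test on itself: each member is left out in turn and given the median of the others; the mean absolute error is 0.6 kcal/mol, and 97% of the estimates lie within two kcal/mol. The estimate for this reaction is 27.8 kcal/mol: the median of the members beside it. The calculation on this reaction itself puts the barrier at 28.3 kcal/mol. Held against the range that eight in ten of the card's barriers fill, this barrier lies at its upper edge, within 0.1 kcal/mol of that end. The estimate missed by 0.5 kcal/mol, too low; that is about as large as the card's mean error of 0.6 kcal/mol. At the saddle point, for O1-C5 eight of ten of the card's reactions have 2.11 Å to 2.23 Å, the card estimates 2.12 Å, and the calculation gives 2.30 Å; for N9-C2 eight of ten of the card's reactions have 1.91 Å to 2.01 Å, the card estimates 1.97 Å, and the calculation gives 1.86 Å.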